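What could the forecaster see, and what not? It saw the two structures, the bonds that change, the level and the medium. It saw no number. I start from the same place.

Partner A is `C[N-:4][N+:6]#[C:7]C(F)(F)F`, which bears N4, N6 and C7, and partner B is `[CH2:5]=[CH:3]C(=O)OC`, which bears C3 and C5. I read the labels. N4 carries a methyl group and a formal negative charge. N6 carries the formal positive charge. C7 carries the trifluoromethyl group. In the other molecule C3 carries the ester group and C5 is the methylene end. C7-C5 forms. N4-C3 forms. The product is a five-membered ring, and the ester group stays on C3.

Now the forecast. The forecaster pictured both new bonds closing in a single step. It reasoned that the ester group polarizes the alkene, so that C5 would be the end with the greater weight for attack. The forecaster thought that the trifluoromethyl group pulls electron density out of the dipole, and that the methyl group keeps N4 the nucleophilic end. From this it expected C7-C5 to be the shorter of the two new contacts at the saddle point. N4-C3 should stay longer, the forecaster argued, because C3 is the more substituted carbon and bears the conjugating ester. The forecaster judged that the s-trans arrangement would cost a little, so the barrier should be low but not minimal. It also reasoned that such a cycloaddition would release energy, so the saddle point should come early, and both new contacts should still be long there.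

Now the calculation.

Geometry comes before energy. The reacting atoms form a ring of five atoms at the saddle point, with the ester carbonyl group s-trans to the C3-C5 double bond. The path runs in one stage. I take the carbon-carbon contact. The optimised structure has a C7-C5 distance of 2.33 Å at the transition state. On this distance, the forecast of 2.18 Å for C7-C5 was 0.15 Å too short, which counts as a hit. Next the nitrogen-carbon contact. Here I find an N4-C3 distance of 2.54 Å. The forecast of 2.50 Å for N4-C3 was 0.04 Å too short, which counts as a hit. For scale, the finished ring shows a C7-C5 distance of 1.51 Å at the product end of the path and an N4-C3 distance of 1.48 Å.

How far have the bonds come? I need a convention: bond orders are Wiberg bond orders in the IAO basis and charges are IAO charges, at B3LYP-D3(BJ)/def2-SVP. Then C7-C5 has covered 23% of the way to its product bond order at the transition state, and N4-C3 has covered 14% of the way to its product bond order. On average the two forming bonds stand at 19% of their change in bond order. As to where the saddle point lies, the blind forecast that the transition state would be early holds: the saddle point is early.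

What moves along the reaction coordinate? The saddle point has a single imaginary frequency of 239i cm-1. Of the stretching of the two forming bonds in the imaginary mode, C7-C5 makes up 67%.

Which way does charge go? Partner A has given up 0.07 e of charge at the transition state. On the orbitals, the gap from the HOMO of partner B to the LUMO of partner A at B3LYP-D3(BJ)/def2-SVP, 6.2 eV, is larger than the gap from the HOMO of partner A to the LUMO of partner B at B3LYP-D3(BJ)/def2-SVP, 5.6 eV.

Now energy. One convention for what comes next: unless something else is named, an energy here is an electronic energy at ωB97M-V/def2-TZVP on geometries from B3LYP-D3(BJ)/def2-SVP in the gas phase, and a barrier is counted from the separated molecules. I ask what each molecule pays to reach its shape at the saddle point. The electronic distortion energy of partner A at B3LYP-D3(BJ)/def2-SVP in the gas phase, 8.3 kcal/mol, is larger than that of partner B, 2.4 kcal/mol. Then the balance: the 8.3 kcal/mol of electronic energy to distort partner A, the 2.4 kcal/mol of electronic energy to distort partner B and the electronic interaction energy of -13.2 kcal/mol between them add up to the barrier of -2.5 kcal/mol in electronic energy above the separated molecules at B3LYP-D3(BJ)/def2-SVP in the gas phase. For the whole step the calculation gives a reaction energy in electronic energy between the separate, relaxed molecules of the two sides at ωB97M-V/def2-TZVP//B3LYP-D3(BJ)/def2-SVP in the gas phase that comes to -72.2 kcal/mol. The climb is left. It comes out as a barrier in electronic energy above the separated molecules at ωB97M-V/def2-TZVP//B3LYP-D3(BJ)/def2-SVP in the gas phase that comes to 2.6 kcal/mol. Regarding that height, the blind forecast of 12.0 kcal/mol for the barrier in electronic energy above the separated molecules at ωB97M-V/def2-TZVP//B3LYP-D3(BJ)/def2-SVP in the gas phase was 9.4 kcal/mol too high.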